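What could the forecaster see? The structures, the list of changing bonds, and what was asked. No length, no bond order, no energy from the calculation.

I look at the same structures. The reactant is `C[O:9][C:6](C)=[C:2]=[C:1]=N`. The product is `[H]/N=[C:1](\[C:2]#[C:6]C)[O:9]C`. In the reactant O9 is bonded to C6. In the product O9 is bonded to C1. So O9-C1 forms and C6-O9 breaks. C2 lies between C6 and C1. The reacting atoms O9, C6, C2 and C1 therefore make a ring of four atoms at the saddle point. In the product C6-C2 is drawn as a triple bond and C2-C1 as a single bond.

Now the forecast. The forecaster pictured O9 bridging C6 and C1 over C2 in that small ring. It reasoned that the nitrogen on C1 draws electron density, so that C1 should accept the oxygen readily. It reasoned that the methyl group on C6 should make C6 reluctant to keep the oxygen. The forecaster thought the product would be the more stable side. Even so, the forecaster judged a shift through such a ring to be costly, because a single lone pair on oxygen would have to do the work. Both partial bonds were expected to be long and weak. The forecaster expected the bond to C6 to be moderately stretched, and it expected the bond to C1 to be a little longer. The two distances should be similar enough, it reasoned, for a central transition state.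

I turn to the calculation.

Bond orders (Wiberg, IAO basis) and IAO charges are ours, at B3LYP-D3(BJ)/def2-SVP on the geometries of the RGD1 data set. The saddle point and the energies are that set's own: electronic energies at B3LYP-D3/TZVP in the gas phase, each side as the set optimised it. The set assigned the saddle point to this reaction with a trained classifier, and it reports no path followed from it at a DFT level.

I take the geometry of the four-membered ring at the saddle point. The calculation gives 1.68 Å for O9-C1 and 1.70 Å for C6-O9 at the transition state. Next the bond orders, where the calculation gives O9-C1 with a bond order of 0.58 and C6-O9 with a bond order of 0.58. On the shares of change: the two forming and breaking bonds have made 51% of their change in bond order on average. The carbon chain comes next, and there the calculation gives C6-C2 with a bond order of 1.95 and C2-C1 with a bond order of 1.17.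

Now the energies. The calculation gives a 62.1 kcal/mol barrier above the reactant. It gives a reaction energy that comes to -5.2 kcal/mol. For the back reaction it gives a reverse barrier of 67.2 kcal/mol above the product.

I go item by item. On the forming bond: the blind forecast of 2.00 Å for O9-C1 at the transition state is 0.32 Å longer than the calculated value. On the breaking bond: the forecast of 1.90 Å for C6-O9 is 0.20 Å longer than the calculated value. On the position of the saddle point: the blind forecast that the transition state would be central holds: the transition state is central. On the barrier: the blind forecast of 36.0 kcal/mol for the barrier lies 26.1 kcal/mol under the calculated value.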